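The bonds that have to be made and broken are read off the labelled atoms of the reaction as drawn: `C[C@:1]1(c2ccoc2)[CH2:5][C:3](=O)[O:7]1>>C[C:1](c1ccoc1)=[CH2:5].O=[C:3]=[O:7]`. As drawn, from left to right, this step is a loss of carbon dioxide from a beta-lactone ([2+2] cycloreversion to an alkene).

Two bonds of the four-membered ring of `C[C@:1]1(c2ccoc2)[CH2:5][C:3](=O)[O:7]1` have to break: C5-C3 breaks, and C1-O7 breaks. The other two ring bonds stay between their atoms: C5-C1 rises to a double bond, and O7-C3 rises to a double bond. The ring consists of C1, C5, C3 and O7, three carbons and one oxygen. C1 is a quaternary stereocentre: besides its ring partners C5 and O7, it bears a methyl group and a furan ring. The furan ring is attached through the carbon next but one to its ring oxygen. C5 is a methylene group, with two hydrogens, lying between C1 and C3. C3 is the carbonyl carbon of the lactone: it bears an exocyclic oxygen by a double bond and O7 by a single bond. O7 links C3 to C1. The methyl group and the furan ring hold no labelled atom, and no hydrogen changes place between the drawn structures. One molecule gives two. New in `[CH2:5]=[C:1](C)c1ccoc1` is the double bond between C1 and C5: C5 is now a methylene end, C1 bears the methyl group and the furan ring as its two substituents, and the stereocentre is gone. New in `O=[C:3]=[O:7]` is the second double bond at C3: that carbon now bears O7 and the former carbonyl oxygen, each by a double bond.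

Counted from the reactant at its lowest located minimum: electronic energies, gas phase, geometries from B3LYP-D3(BJ)/def2-SVP throughout. The barrier of this step: 28.5 kcal/mol at B3LYP-D3(BJ)/def2-SVP; 24.7 kcal/mol at B3LYP-D3(BJ)/def2-TZVP; the move, -3.8 kcal/mol. Among the 166 steps of its class computed alike the median move is -3.1 kcal/mol; between -3.9 kcal/mol and -2.3 kcal/mol lie eight of ten: this step lies inside that span. The barrier at B3LYP-D3(BJ)/def2-SVP with the class's median added came within 0.8 kcal/mol of the barrier at B3LYP-D3(BJ)/def2-TZVP in eight of ten or more of these steps: allow for as much on a next step of the class. On this step itself 28.5 kcal/mol with the median added gives 25.4 kcal/mol, 0.7 kcal/mol from the 24.7 kcal/mol at B3LYP-D3(BJ)/def2-TZVP: within that allowance. With the geometries unchanged, a better level, ωB97M-V/def2-TZVP, gives this step a barrier of 34.9 kcal/mol.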